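`[cH:9]1[c:3](-[c:2]2[n:6]c3n(c(=O)c(N(C)C)c(NC(=O)C)c3c[c:1]2-[c:7]2ccc(c[cH:4]2)Cl)C)[c:5]([Cl:8])cc(Cl)c1`

The part that moves is the dichlorophenyl ring, which turns about the bond C3-C2 of this molecule: `[cH:9]1[c:3](-[c:2]2[n:6]c3n(c(=O)c(N(C)C)c(NC(=O)C)c3c[c:1]2-[c:7]2ccc(c[cH:4]2)Cl)C)[c:5]([Cl:8])cc(Cl)c1`. The core fuses a pyridine ring, which holds C1, C2 and N6, to a pyridone ring bearing an acetylamino group, a dimethylamino group and a methyl on its nitrogen. The step is the passage of two joined aromatic rings through one plane. Around C3-C2, C9 bears a hydrogen, C5 bears a chlorine, N6 is bare and C1 bears an aryl ring. The origin of the energies and coordinates is the neural network potential OrbMol v2.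

The forecaster judged the flat pairing of Cl8 with the ring nitrogen the kinder one, as that nitrogen had no hydrogen, though the chlorine and the nitrogen lone pair still repelled each other inside their contact distance. The forecaster pictured the bond and the angles at C2 and C3 splaying to relieve that contact. H9 pressing towards C1 and C7 seemed the harder contact, much like the one in an ortho-terphenyl. The forecaster reasoned that the neighbouring chlorophenyl ring had to stand almost perpendicular to the core, letting H9 press against its face, while C7 bent out of the plane. The loss of offset stacking between the aryl rings at the start was counted as a little extra cost. The forecaster took the minimum to be strongly twisted, as the ortho chlorine and the adjacent aryl group both favoured leaving the plane and conjugation across the bond was weak, with slanted stacking holding the rings short of perpendicular. The barrier was judged middling, well below that of the opposite passage, where chlorine sweeps past the aryl group.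

The potential approximates ωB97M-V/def2-TZVPD. The calculation follows the path from the start through the saddle point to the end. At the transition state C5 faces N6 and C9 faces C1. At the saddle point the twist about C3-C2 comes to 4°; it is about 65° at the start and about 65° at the end. The torsion C5-C3-C2-C1 measures -175° at the saddle. Set against the calculation, for the twist at the start the guess stood at 61°, about 4° too narrow. The contacts mark the passage. Where C5 passes N6, the nearest approach is Cl8···N6 at 2.84 Å. At the transition state, where C9 meets C1, H9···C7 is down to 2.13 Å. C3-C2 is 1.49 Å at the start, 1.51 Å in the transition structure and 1.49 Å at the end, and the angle C9-C3-C2 is 120° at all three points. C1-C7 turns as well on the way. The energies all stand on one scale. Barriers count from the starting form, in gas-phase electronic energy. The passage carries a 13.6 kcal/mol barrier. A single starting conformer stands behind the barrier. The step ends 1.3 kcal/mol above its start, leaving 12.3 kcal/mol for the reverse step. Against the forecast, on the barrier the forecaster said 9.5 kcal/mol, which is 4.1 kcal/mol too low. Only this passage was computed, not the one that brings C5 past C1.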